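Question: in `C[c:2]1[cH:6][cH:3]c(=O)o[cH:4]1.O=[N+]([O-])c1ccc([C:1]#[CH:5])cc1>>C[C:2]1=[CH:6][C@H:3]2C(=O)O[C@@H:4]1[C:1](c1ccc([N+](=O)[O-])cc1)=[CH:5]2`, which bonds between the labelled atoms must be made and broken, and what stands at each reacting atom?

As drawn, from left to right, this step is a Diels-Alder reaction of a 2-pyrone with an alkyne.

Two bonds have to be made, C3-C5 and C4-C1, and none has to be broken. In the ring of the pyrone `C[c:2]1[cH:6][cH:3]c(=O)o[cH:4]1`, the carbons C3, C6, C2 and C4 stand in a row and form the diene, with double bonds C3-C6 and C2-C4. The alkyne `[CH:5]#[C:1]c1ccc([N+](=O)[O-])cc1` brings the triple bond C5-C1. The new bond C3-C5 joins a ring carbon carrying one hydrogen and the carbonyl carbon to the terminal alkyne carbon, which carries one hydrogen. The new bond C4-C1 joins a ring carbon carrying one hydrogen and the ring oxygen to the alkyne carbon carrying a phenyl ring, whose nitro group stands para to the triple bond. Of the two inner diene carbons, C2 carries the methyl group and C6 one hydrogen. C3-C6 drops to a single bond, C2-C4 drops to a single bond, and C6-C2 rises to a double bond. C5-C1 is a double bond in the product. There, C3, C6, C2, C4, C1 and C5 make up a six-membered carbon ring, and the ester group bridges it from C3 to C4. C3 and C4 are the two bridgehead atoms, and each is drawn as a stereocentre.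

A solvent model enters by single points alone, on the geometries optimised in the gas phase; a barrier is counted from the separated molecules; one level serves throughout, B3LYP-D3(BJ)/def2-SVP, and the energies are electronic. This step's barrier is 17.7 kcal/mol in the gas phase and 18.7 kcal/mol in a conductor-like polarizable continuum model of acetonitrile; the shift with the change of medium is +1.0 kcal/mol. With 389 steps of this class counted, the same change of medium shifts the barrier by +1.3 kcal/mol in the median, and by +0.4 kcal/mol to +2.2 kcal/mol in eight of ten; this step belongs to those counted and lies within that span. Turning to a further step of this class, the barrier in the conductor-like model of acetonitrile is estimated as the one in the gas phase plus 1.3 kcal/mol, in most cases within 0.9 kcal/mol, the farthest that the span runs from its median; that margin is on the change of medium alone; more than half of the median shift is margin here (0.9 kcal/mol of 1.3 kcal/mol): the direction carries to a further step, the size much less so. Carried out on this step, the rule gives 17.7 kcal/mol plus 1.3 kcal/mol, that is 19.0 kcal/mol, while the conductor-like model of acetonitrile gives 18.7 kcal/mol, a distance of 0.3 kcal/mol, inside the margin; the barrier in the gas phase, left as it is, lies 1.0 kcal/mol from the value computed in the conductor-like model of acetonitrile.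

How often such an estimate holds was counted on some computed cases of the class; for further cases it may hold less often.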